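The bonds to account for in `Cc1ccc([C:4]2=[C:8](C)[CH2:3]C[CH2:5]2)cc1>>Cc1ccc([C:4]2=[CH:5]C[CH:3]=[C:8]2C)cc1.[H][H]` are H5-C5 and C3-H3, which break, and H5-H3, which forms. As drawn, from left to right, this step is a loss of dihydrogen from a five-membered ring (a 1,4-elimination across the ring). Both hydrogens leave the five-membered ring from C5 and C3, the two ring carbons joined through the methylene group. C4 carries the aryl ring and C8 the methyl group. In the drawn product C5-C4 rises to a double bond, C8-C3 rises to a double bond, and C4-C8 drops to a single bond.

What has to be known before any number can be weighed? Begin with where the geometries come from: the saddle point and the minima on both sides were optimised at B3LYP-D3(BJ)/def2-SVP, and every other level named below is a single point on those geometries. Three questions stay open. How high is the barrier? What does the step cost between its two ends? How far do these numbers differ from level to level?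

Unless something else is named, an energy here is an electronic energy at B3LYP-D3(BJ)/def2-SVP in the gas phase and a barrier is counted from the minimum at the reactant end of the path. For the height of the saddle point, the calculation finds a 60.9 kcal/mol barrier in electronic energy above the minimum at the reactant end of the path at B3LYP-D3(BJ)/def2-SVP in the gas phase. The cost of the step comes out as a reaction energy of 32.0 kcal/mol in electronic energy between the minima at the two ends of the path at B3LYP-D3(BJ)/def2-SVP in the gas phase.

Does that barrier belong to this level alone? The test begins with a change of functional, keeping the basis set of the geometry's own level. This single point brings a 66.5 kcal/mol barrier in electronic energy above the minimum at the reactant end of the path at ωB97X-D/def2-SVP//B3LYP-D3(BJ)/def2-SVP in the gas phase. For the two ends it brings a reaction energy of 35.5 kcal/mol in electronic energy between the minima at the two ends of the path at ωB97X-D/def2-SVP//B3LYP-D3(BJ)/def2-SVP in the gas phase. Against the starting level, with B3LYP-D3(BJ)/def2-SVP as the reference, ωB97X-D/def2-SVP//B3LYP-D3(BJ)/def2-SVP gives a barrier, counted from the minimum at the reactant end of the path, that is 5.6 kcal/mol higher, in electronic energy in the gas phase.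

What happens if that functional stays and the basis set is exchanged? With the first of two other basis sets, the calculation arrives at a 66.3 kcal/mol barrier in electronic energy above the minimum at the reactant end of the path at ωB97X-D/def2-TZVP//B3LYP-D3(BJ)/def2-SVP in the gas phase. The same geometries here carry a reaction energy of 33.0 kcal/mol in electronic energy between the minima at the two ends of the path at ωB97X-D/def2-TZVP//B3LYP-D3(BJ)/def2-SVP in the gas phase. As a shift, with B3LYP-D3(BJ)/def2-SVP as the reference, ωB97X-D/def2-TZVP//B3LYP-D3(BJ)/def2-SVP gives a barrier, counted from the minimum at the reactant end of the path, that is 5.4 kcal/mol higher, in electronic energy in the gas phase.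

The second basis set yields a 66.5 kcal/mol barrier in electronic energy above the minimum at the reactant end of the path at ωB97X-D/6-311+G(d,p)//B3LYP-D3(BJ)/def2-SVP in the gas phase. Its figure for the two ends is a reaction energy of 33.5 kcal/mol in electronic energy between the minima at the two ends of the path at ωB97X-D/6-311+G(d,p)//B3LYP-D3(BJ)/def2-SVP in the gas phase. As a shift, with B3LYP-D3(BJ)/def2-SVP as the reference, ωB97X-D/6-311+G(d,p)//B3LYP-D3(BJ)/def2-SVP gives a barrier, counted from the minimum at the reactant end of the path, that is 5.6 kcal/mol higher, in electronic energy in the gas phase.

One further functional remains to be asked. It gives a 64.5 kcal/mol barrier in electronic energy above the minimum at the reactant end of the path at ωB97M-V/def2-TZVP//B3LYP-D3(BJ)/def2-SVP in the gas phase. For the two ends it gives a reaction energy of 31.8 kcal/mol in electronic energy between the minima at the two ends of the path at ωB97M-V/def2-TZVP//B3LYP-D3(BJ)/def2-SVP in the gas phase. Set beside the starting level, with B3LYP-D3(BJ)/def2-SVP as the reference, ωB97M-V/def2-TZVP//B3LYP-D3(BJ)/def2-SVP gives a barrier, counted from the minimum at the reactant end of the path, that is 3.6 kcal/mol higher, in electronic energy in the gas phase.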